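Which bonds change in the step `CC(=O)[N-:4][N+:7](C)=[CH2:3].N#C[CH:2]=[CH2:5]>>CC(=O)[N:4]1[N:7](C)[CH2:3][C@@H:2](C#N)[CH2:5]1`, and how far does the barrier of its one saddle point differ from one computed setting to the next?

Two bonds have to form, C3-C2 and N4-C5, and none of the drawn bonds breaks. C3-N7 drops to a single bond, and C2-C5 drops to a single bond.

The structures show where these changes come from. The partner `[CH2:3]=[N+:7](C)[N-:4]C(C)=O` is drawn as a chain of three atoms, N4, N7 and C3. N4 carries the negative formal charge and the acetyl group, which is joined to it through its carbonyl carbon. N7 carries the positive formal charge and a methyl group. C3 is a methylene end, double-bonded to N7. The two ends of this chain are therefore N4 and C3. The partner `[CH2:5]=[CH:2]C#N` offers one carbon-carbon double bond, C2-C5. C2 bears the cyano group and one hydrogen, and C5 is a methylene end with two hydrogens.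

Each end of the chain meets one end of that double bond: C3 pairs with C2, the carbon with the cyano group, and N4 pairs with C5. The product `CC(=O)[N:4]1[CH2:5][C@H:2](C#N)[CH2:3][N:7]1C` is a five-membered ring of N4, N7, C3, C2 and C5. The two nitrogens stay bonded to each other, and both are neutral as drawn. C2 stands between the ring methylene groups C3 and C5, and it is a stereocentre in the product. The acetyl group stays on N4, the methyl group stays on N7, and the cyano group stays on C2, untouched as drawn. Both new bonds form in the same step, and its transition state is the endo one. What remains is the height of that transition state.

Energies are electronic, at B3LYP-D3(BJ)/def2-SVP; the barrier is counted from the complex of the two partners; each number in a solvent rests on single points at the gas-phase geometries and is set against the gas phase; 0.5 kcal/mol or less counts as about the same. For this step the calculation finds a barrier of 4.8 kcal/mol in the gas phase. In the conductor-like model acetonitrile lowers the barrier by 0.3 kcal/mol and toluene lowers it by 0.1 kcal/mol: both count as about the same as in the gas phase. In SMD acetonitrile lowers the barrier by 0.5 kcal/mol and toluene lowers it by 0.2 kcal/mol: both count as about the same as in the gas phase. Which of the two continuum models is used, the conductor-like one or SMD, moves the barrier by no more than 0.5 kcal/mol for either solvent. The charges are IAO charges. The labelled atoms as drawn are C2, C3, C5, N4 and N7: at them C3-C2 and N4-C5 form, C3-N7 drops to a single bond, and C2-C5 drops to a single bond. At the transition state the labelled atoms bear 0.15 e less charge, signs aside, than at the reactant end of the path. Take 100 steps computed alike whose labelled atoms bear over 0.10 e less charge, signs aside, at the transition state: acetonitrile in the conductor-like model lowers the barrier in 31 of them, leaves it about the same in 36 and raises it in 33; this step is among the 36 with about the same barrier; in SMD acetonitrile leaves this step's barrier about the same.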